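The structures as drawn, `CO[C:8]([CH:1]=[CH2:5])=[CH2:2].C[C:9](c1ccccc1)=[S:6]>>CO[C:8]1=[CH:1][CH2:5][C@:9](C)(c2ccccc2)[S:6][CH2:2]1`, carry a methoxy group on C8 and, on C9, a methyl group and a phenyl ring. The step drawn here, read from left to right, is a hetero-Diels-Alder reaction of a diene with a thiocarbonyl compound. Partner A is `[CH2:5]=[CH:1][C:8](=[CH2:2])OC`, which bears C1, C2, C5 and C8, and partner B is `C[C:9](=[S:6])c1ccccc1`, which bears S6 and C9.

In partner A, C8 is bonded to the methylene end C2 and to C1, and C1 in turn is bonded to the methylene end C5. Partner B offers its double bond between C9 and S6. Two bonds form, C5-C9 and C2-S6, and a six-membered ring closes around the oxygen-free chain of atoms C5, C1, C8, C2, S6 and C9. In the drawn product C1-C8 rises to a double bond, while C5-C1, C8-C2 and C9-S6 each drop to a single bond.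

The drawing leaves several matters open. How long are the two new bonds at the saddle point, and how far has each come? Which partner gives up electrons? How high is the barrier, and where does the step end?

In the calculation the reacting atoms form a ring of six atoms in an endo transition state, with phenyl as the reference group, and the optimised structure has C5-C9 at 2.33 Å and C2-S6 at 2.32 Å at the transition state. Bond orders are Wiberg bond orders in the IAO basis and charges are IAO charges, at B3LYP-D3(BJ)/def2-SVP. The bond order of C2-S6 at the transition state, 0.45, is larger than that of C5-C9, 0.31. C5-C9 has made 32% of its change in bond order at the transition state, and C2-S6 has made 46% of its change in bond order. On average the two forming bonds stand at 39% of their change in bond order, and this is an early transition state. The drawn double bonds of the two partners stand at a bond order of 1.56 for C5-C1 at the transition state, a bond order of 1.37 for C8-C2 and a bond order of 1.39 for C9-S6. The link between C1 and C8 has a bond order of 1.29 for C1-C8. The path runs in one stage.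

As for the flow of electrons, partner A has given up 0.16 e of charge at the transition state, and partner B has taken up 0.16 e of charge at the transition state.

That leaves the energy of the step. Unless the sentence names something else, read every energy as electronic energy at ωB97M-V/def2-TZVP on geometries from B3LYP-D3(BJ)/def2-SVP in the gas phase and every barrier as measured from the separated molecules. The calculation arrives at a barrier that comes to 14.3 kcal/mol above the separated molecules, in electronic energy at ωB97M-V/def2-TZVP//B3LYP-D3(BJ)/def2-SVP in the gas phase. The end of the step carries a reaction energy that comes to -33.9 kcal/mol between the separate, relaxed molecules of the two sides, in electronic energy at ωB97M-V/def2-TZVP//B3LYP-D3(BJ)/def2-SVP in the gas phase.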